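Let us start with what the forecaster could see. It had the drawn reactant `CC(CC=O)C(N)=O`, the two drawn products `CC1CC1O` and `N=C=O`, and the list of bonds that change. It had no geometry, no energy and no bond order. With labels the step is `C[CH:6](C[CH:3]=[O:5])[C:7](=O)[NH2:1]>>C[CH:6]1C[CH:3]1[OH:5].O=[C:7]=[NH:1]`.

Reading the drawing ourselves: C6 carries the amide carbon C7, and the aldehyde carbon C3 sits two carbons along the chain. C6-C3 forms and gives the three-membered ring of the alcohol. C6-C7 breaks and releases the second product. N1-H1 breaks and O5-H1 forms, so the hydrogen passes from nitrogen to oxygen.

Now the reasoning toward a barrier. The forecaster reasoned that this would be a thermal rearrangement of a neutral molecule, with no ions and no catalyst to help. It thought that cleaving a carbon-carbon single bond while closing a three-membered ring should cost a great deal. It argued that the departing fragment would be a stable one, and that this should ease the cost somewhat. On geometry, the forecaster expected C6-C3 to be still long at the saddle point, since it thought that C6 would turn nucleophilic only as its bond to C7 gives way. The hydrogen was expected to lie partway between N1 and O5, with N1-H1 stretched accordingly. The forecaster judged that bond making and bond breaking would be balanced, and it concluded that the transition state would be central.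

On to the optimised saddle point, where the reacting atoms form a ring of six. For the new carbon-carbon bond we find C6-C3 at 1.86 Å at the transition state, against C6-C3 at 1.52 Å at the product end of the path. The blind forecast of 2.12 Å for C6-C3 at the transition state came out 0.26 Å too long. The bond being given up shows C6-C7 at 2.16 Å, starting from C6-C7 at 1.54 Å at the reactant end of the path. For the hydrogen, the calculation has N1-H1 at 1.31 Å at the transition state and O5-H1 at 1.16 Å. On the nitrogen side of that transfer, the forecast of 1.34 Å for N1-H1 came out 0.03 Å too long, which counts as a hit. The vibration that carries the system over the top has a single imaginary frequency of 1106i cm-1; within it, N1-H1 makes up 53% of the stretching of the four forming and breaking bonds in the imaginary mode and O5-H1 makes up 45% of the stretching of the four forming and breaking bonds in the imaginary mode.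

How far has each bond come? A word on definitions: the bond orders are of Wiberg's kind, in the IAO basis and the charges are IAO charges, at B3LYP-D3(BJ)/def2-SVP. Going through the bonds, C6-C3 has covered 51% of the way to its product bond order at the transition state, O5-H1 has covered 54% of the way to its product bond order and N1-H1 has covered 55% of the way to its product bond order. For the remaining one, C6-C7 has covered 62% of the way to its product bond order. On average the four forming and breaking bonds stand at 55% of their change in bond order, and we also read a synchronicity of 0.96 at the transition state. The path has a single stage. Regarding the place of the saddle point on the path, the blind forecast that the transition state would be central holds: the saddle point is central.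

That leaves the energies, and here we fix the convention: barriers are counted from the minimum at the reactant end of the path; unless something else is named they are given in electronic energy, in the gas phase, at ωB97M-V/def2-TZVP//B3LYP-D3(BJ)/def2-SVP. Between the two ends we get a reaction energy in electronic energy between the minima at the two ends of the path at ωB97M-V/def2-TZVP//B3LYP-D3(BJ)/def2-SVP in the gas phase that comes to 31.0 kcal/mol. Two other functionals come next: there is a barrier in electronic energy above the minimum at the reactant end of the path at B3LYP-D3(BJ)/def2-SVP in the gas phase that comes to 66.3 kcal/mol. Beside it stands a barrier in electronic energy above the minimum at the reactant end of the path at M06-2X/def2-TZVP//B3LYP-D3(BJ)/def2-SVP in the gas phase that comes to 65.6 kcal/mol. The reference value is a barrier in electronic energy above the minimum at the reactant end of the path at ωB97M-V/def2-TZVP//B3LYP-D3(BJ)/def2-SVP in the gas phase that comes to 69.1 kcal/mol. The blind forecast of 57.0 kcal/mol for the barrier in electronic energy above the minimum at the reactant end of the path at ωB97M-V/def2-TZVP//B3LYP-D3(BJ)/def2-SVP in the gas phase came out 12.1 kcal/mol too low.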